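`C[BH-:9](C)[O+:7]=[C:3](C)CC1CCC1`

A: H9-C3 has to be made and B9-H9 has to be broken, in the step `C[BH-:9](C)[O+:7]=[C:3](C)CC1CCC1>>C[B:9](C)[O:7][C@H:3](C)CC1CCC1`.

B: H9 changes partner, from B9 to C3. What else can be read off the two sides?

A: On the left, B9 carries two methyl groups and H9, and it has a formal negative charge. O7 is bonded to B9 and to C3 and has a formal positive charge, and C3-O7 is drawn double. C3 also bears a methyl group and a methylene group. That methylene group leads to a four-membered carbon ring. On the right, both formal charges are gone, B9 is a neutral three-coordinate boron, C3-O7 drops to a single bond, and C3 carries the former H9 and is a stereocentre.

B: The two methyl groups stay on B9 on both sides, O7 stays bonded to B9 and to C3, and the ring is drawn alike on both sides. H9 is the one atom that changes partner. How do we name the step?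

A: As drawn, from left to right, this step is a hydride shift from boron to carbon in the Lewis adduct of a borane and a carbonyl compound.

B: Three matters are open: where the transition state lies on the path, how far the changing bonds have moved there, and how high it stands. What are the terms for the numbers?

A: For everything that comes, unless something else is named, an energy here is an electronic energy at B3LYP-D3(BJ)/def2-SVP in the gas phase, and a barrier is counted from the minimum at the reactant end of the path. Bond orders are Wiberg bond orders in the IAO basis.

B: Where does the transition state lie?

A: The transition state comes at 15% of the stretch of the path in which the bonds change. Look there at H9-C3 and B9-H9: at 15% of the stretch of the path in which the bonds change the electronic energy at B3LYP-D3(BJ)/def2-SVP in the gas phase is 12.1 kcal/mol above the minimum at the reactant end of the path, with H9-C3 at 1.97 Å (bond order 0.09), B9-H9 at 1.26 Å (0.81).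

B: How far have the two bonds moved at that point, taken as a pair?

A: The two forming and breaking bonds have made 12% of their change in bond order at the transition state, on average: by that measure (under 40% early, over 60% late) it is early; where it lies on the way, in per cent of the stretch, is another measure.

B: And how high does the saddle point stand?

A: The calculation gives a barrier of 12.1 kcal/mol in electronic energy above the minimum at the reactant end of the path at B3LYP-D3(BJ)/def2-SVP in the gas phase. Beside it stands a barrier of 11.5 kcal/mol in electronic energy above the minimum at the reactant end of the path at ωB97M-V/def2-TZVP//B3LYP-D3(BJ)/def2-SVP in the gas phase.

B: Follow H9 onward, then, from B9 towards C3.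

A: The path runs in one stage. Next come H9-C3 and B9-H9 again: at 96% of the stretch of the path in which the bonds change the electronic energy at B3LYP-D3(BJ)/def2-SVP in the gas phase is 19.6 kcal/mol below the minimum at the reactant end of the path, with H9-C3 at 1.12 Å (bond order 0.87), B9-H9 at 1.96 Å (0.04). At 96% of that stretch the path is not yet at its end: the energy there lies 20.5 kcal/mol above the minimum at the product end of the path. The step comes with a reaction energy in electronic energy between the minima at the two ends of the path at B3LYP-D3(BJ)/def2-SVP in the gas phase that comes to -40.1 kcal/mol.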